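The forecaster could see the two drawn structures, the list of bonds that change, and the method to be applied; no energy, no length and no bond order was available to it. The reactant `C[c:7]1[cH:4][o:6]c(N)c1` is a five-membered ring with one oxygen, O6. C4 sits next to O6 and carries H4. Its ring neighbour C7 carries the methyl group, and an amino group stands on the carbon at the other side of O6. In the product `C[C@H:7]1[C-:4]=[O+:6]C(N)=C1` the ring atoms are joined as they were. C7-H4 forms and C4-H4 breaks, so the hydrogen moves from one ring carbon to the adjacent one. C7 then bears four substituents, among them the methyl group and the former H4, while C4 is drawn with a negative formal charge and a double bond to a positively charged O6. The three atoms C4, H4 and C7 make up the reacting ring at the saddle point.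

From these drawings the forecaster reasoned that C4 would end as a divalent carbon supported by the lone pair of the neighbouring oxygen. It reasoned that a hydrogen shift which removes such a centre should be easy, and that the step in the direction drawn would therefore carry almost its whole energetic cost in the barrier. The forecaster argued that making the divalent carbon should be costly, that donation from oxygen should give some of this back, and that the loss of the cyclic conjugation of the reactant should add a further penalty. The methyl group on C7 was expected to add slightly to the barrier. On position, the forecaster expected a saddle point close to the product, with H4 mostly bound to C7 and the bond to C4 stretched. The forecaster pictured H4 bridging the two carbons, so that neither distance should be extreme.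

The geometry comes before the energy. In the reactant the calculation places C4-H4 at 1.09 Å at the reactant end of the path, and in the product it places C7-H4 at 1.11 Å at the product end of the path. At the saddle point it gives C7-H4 at 1.24 Å and C4-H4 at 1.45 Å at the transition state. How far the electronic change has gone is a separate question, and here by bond order is meant the Wiberg bond order in the IAO basis, by charge the IAO charge, at B3LYP-D3(BJ)/def2-SVP. The calculation gives C7-H4 with a bond order of 0.56 at the transition state and C4-H4 with a bond order of 0.33. On this measure the two forming and breaking bonds have made 65% of their change in bond order on average. As for the sequence, C4-H4 and C7-H4 are about equally far along at the transition state, and the path has a single stage. The migrating atom is described by H4 with a charge of 0.15 e at the reactant end of the path and by H4 with a charge of 0.21 e at the transition state.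

For the energies a convention is needed: barriers are counted from the minimum at the reactant end of the path; unless something else is named they are given in electronic energy, in the gas phase, at ωB97M-V/def2-TZVP//B3LYP-D3(BJ)/def2-SVP. The calculation gives a barrier of 61.5 kcal/mol in electronic energy above the minimum at the reactant end of the path at ωB97M-V/def2-TZVP//B3LYP-D3(BJ)/def2-SVP in the gas phase. For the step as a whole it gives a reaction energy of 55.2 kcal/mol in electronic energy between the minima at the two ends of the path at ωB97M-V/def2-TZVP//B3LYP-D3(BJ)/def2-SVP in the gas phase.

The guesses can now be taken one at a time. On the height of the climb, the blind forecast of 76.0 kcal/mol for the barrier in electronic energy above the minimum at the reactant end of the path at ωB97M-V/def2-TZVP//B3LYP-D3(BJ)/def2-SVP in the gas phase came out 14.5 kcal/mol too high. On the place of the saddle point along the path, the blind forecast that the transition state would be late holds: this is a late transition state. On the new bond to hydrogen, the blind forecast of 1.22 Å for C7-H4 at the transition state came out 0.02 Å too short, which counts as a hit. On the bond that is given up, the forecast of 1.45 Å for C4-H4 came out exactly right, which counts as a hit.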